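Problem: for the step `C[O:8][N:6]=[C:9](C)[CH3:4]>>C[O:8][CH3:4].C[C:9]#[N:6]`, how high is the barrier, and how long are C4-O8, C4-C9 and O8-N6 at the transition state? The convention for the answer is this: the level is B3LYP-D3(BJ)/def2-SVP in the gas phase and the energies are given in electronic energy, unless something else is named; a barrier is counted from the minimum at the reactant end of the path.

Solution. Start from the structures as drawn. In the reactant, `C[O:8][N:6]=[C:9](C)[CH3:4]`, the methyl carbon C4 sits on C9, which is doubly bonded to N6, and N6 carries the methoxy oxygen O8. In the products C4 is attached to O8, and C9 and N6 remain joined in the other fragment. So C4-O8 forms, C4-C9 breaks and O8-N6 breaks. The four atoms C4, C9, N6 and O8 make up the ring of reacting atoms at the transition state.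

What would this cost? The forecaster reasoned that a methyl group is a poor migrator, since it has no lone pair and no pi system to bridge the two ends. It thought that the methyl carbon would have to be weakly bonded to C9 and O8 at once. A tight ring of this kind was expected to be costly, and the cleavage of the bond between nitrogen and oxygen was expected to add to the demand. The forecaster argued that the emerging nitrile should give back part of this cost. For the geometry, the forecaster pictured the migrating methyl group midway between its two partners. It reasoned that O8-N6 should be stretched clearly beyond its normal length, since that bond would have to be largely broken for the nitrile to form.

The calculation gives a barrier in electronic energy above the minimum at the reactant end of the path at B3LYP-D3(BJ)/def2-SVP in the gas phase that comes to 97.5 kcal/mol. On the energy, the blind forecast of 58.0 kcal/mol for the barrier in electronic energy above the minimum at the reactant end of the path at B3LYP-D3(BJ)/def2-SVP in the gas phase came out 39.5 kcal/mol too low.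

Now the geometry. The optimised saddle point shows C4-O8 at 2.07 Å and C4-C9 at 2.05 Å and O8-N6 at 1.96 Å at the transition state. For the new bond to oxygen: the forecast of 2.05 Å for C4-O8 came out 0.02 Å too short, which counts as a hit. The forecast of 1.85 Å for O8-N6 came out 0.11 Å too short, which counts as a hit.

How far have the bonds changed at this point? Here the bond orders are of Wiberg's kind, in the IAO basis and the charges are IAO charges. Computed on that footing, on average the three forming and breaking bonds stand at 52% of their change in bond order at the transition state, and this is a central transition state.

The answer: a barrier of 97.5 kcal/mol in electronic energy above the minimum at the reactant end of the path at B3LYP-D3(BJ)/def2-SVP in the gas phase; C4-O8 at 2.07 Å and C4-C9 at 2.05 Å and O8-N6 at 1.96 Å at the transition state.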